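What does the barrier of this step come to in two kinds of calculation on one set of geometries, and where does this step stand in its class?

Let us start with the groups on the reacting atoms in `[H]/N=[C:4](/C)[O:7][C:5](=C)[OH:2]>>[H]/N=[C:4](/C)[OH:2].C=[C:5]=[O:7]`. C4 carries a methyl group and a doubly bonded nitrogen that bears one hydrogen, and its remaining bond runs to O7. C5, on the far side of O7, carries a methylene end through a carbon-carbon double bond, and it also carries a hydroxyl group, whose oxygen is O2. O7 therefore bridges two carbon atoms, and each of those carbons also has a double bond of its own.

Steps of two public data sets, computed anew, with the same pattern of forming, breaking and order-changing bonds between the same elements make up its class.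

Now let us take the step itself, one atom at a time. One molecule goes in, and two come out. O7 starts with two bonds to carbon, while O2 starts with one bond to carbon and one to hydrogen. C4-O7 breaks and C4-O2 forms, so C4 exchanges one oxygen for the other. C5-O2 breaks, and C5-O7 rises to a double bond. Two bonds break and one forms, and the fourth change is that rise in bond order. No bond to hydrogen is among the changes, so the hydrogen on O2 is still on O2 in the product. Four atoms carry all of these changes: C4, O7, C5 and O2. At the saddle point these reacting atoms form a ring of four atoms. The new bond gives C4 a hydroxyl group, and C5 ends as the central carbon of a ketene, with O7 as its oxygen.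

The geometries come from B3LYP-D3(BJ)/def2-SVP; the barriers, electronic energies in the gas phase, count from the minimum at the reactant end of the path. This step's barrier is 52.4 kcal/mol at B3LYP/def2-SVP and 51.8 kcal/mol at B3LYP-D3(BJ)/def2-SVP: it moves by -0.6 kcal/mol. Eight of ten of the 112 steps of its class computed alike show a move between -1.5 kcal/mol and -0.1 kcal/mol, with a median of -0.7 kcal/mol: this step lies inside that span. What to allow for on a next step of this class computed alike: 0.8 kcal/mol around the barrier at B3LYP/def2-SVP with the class's median added, as in eight of ten or more of these steps. For this step too the sum came within the allowance: 51.7 kcal/mol, 0.1 kcal/mol from its barrier at B3LYP-D3(BJ)/def2-SVP; taken as it is, the barrier at B3LYP/def2-SVP misses that at B3LYP-D3(BJ)/def2-SVP by 0.6 kcal/mol; this step is itself among the 112 steps counted.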